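In `[CH2:2]=[N+:8]=[N-:1].C[C:3]#[C:4]C(F)F>>C[C:3]1=[C:4](C(F)F)[N:1]=[N:8][CH2:2]1` the alkyne carbon C3 carries a methyl group and C4 carries the difluoromethyl group. The second member, `[CH2:2]=[N+:8]=[N-:1].C[C:3]#[C:4]c1cccnc1>>C[C:3]1=[C:4](c2cccnc2)[N:1]=[N:8][CH2:2]1`, carries a 3-pyridyl group on C4, and nothing else differs. Both reactions start from `[CH2:2]=[N+:8]=[N-:1]`. Its carbon end C2 bonds to C3 and its terminal nitrogen N1 bonds to C4, so a five-membered ring closes. C2-N8 drops to a single bond, and C3-C4, drawn triple in the alkyne, is drawn double in the ring. The varied group therefore sits directly on an atom that gains a bond, and C3 next to it gains the other.

From these structures one would expect the barrier to depend on how the group on C4 handles negative charge building on that atom. The forecaster reasoned that the 3-pyridyl ring could spread this charge into its pi system. It also reasoned that the ring should conjugate with the alkyne and ease its bending. The forecaster judged that the difluoromethyl group could withdraw electrons only through sigma bonds, with no pi system to help. It expected the fluorine lone pairs to repel the approaching nitrogen beside the forming N1-C4 bond. The forecaster concluded that the 3-pyridyl member would have the lower barrier and that its barrier would lie below the other by a stated gap.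

Energies are given in electronic energy at ωB97M-V/def2-TZVP//B3LYP-D3(BJ)/def2-SVP in the gas phase and a barrier is counted from the complex of the two partners, unless something else is named. On the order of the two barriers, the blind forecast that the 3-pyridyl member would have the lower barrier does not hold: the barrier in electronic energy above the complex of the two partners at ωB97M-V/def2-TZVP//B3LYP-D3(BJ)/def2-SVP in the gas phase for the 3-pyridyl member, 22.7 kcal/mol, is higher than that for the difluoromethyl member, 19.0 kcal/mol. The blind forecast of 1.5 kcal/mol for the gap by which the 3-pyridyl member would lie below the other, both barriers taken in electronic energy above the complex of the two partners at ωB97M-V/def2-TZVP//B3LYP-D3(BJ)/def2-SVP in the gas phase, came out 5.2 kcal/mol too large. Stated as one difference, the barrier in electronic energy above the complex of the two partners at ωB97M-V/def2-TZVP//B3LYP-D3(BJ)/def2-SVP in the gas phase of the 3-pyridyl member lies 3.7 kcal/mol above that of the difluoromethyl member.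

The next place to look is the transition state of each member. Of the two forming bonds, N1-C4 ends on the atom that bears the varied group, and C2-C3 ends on its neighbour. By bond order is meant the Wiberg bond order in the IAO basis, by charge the IAO charge, at B3LYP-D3(BJ)/def2-SVP. For the position along the path, the transition state is early in both members. The two members are about the same in the mean share of their change in bond order that the two forming bonds have made, the charge on C2 and the charge on N1, all at the transition state. The atom that bears the varied group comes next, and the charge on C4 at the transition state of the difluoromethyl member, -0.14 e, is more negative than that at the transition state of the 3-pyridyl member, -0.10 e. The neighbouring alkyne carbon carries -0.02 e on C3 at the transition state of the difluoromethyl member, beside -0.04 e on C3 at the transition state of the 3-pyridyl member. How evenly the two new bonds progress is the following question, and the synchronicity at the transition state of the 3-pyridyl member, 0.72, is smaller than that at the transition state of the difluoromethyl member, 0.81.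

The far end of the path remains. There, the reaction energy in electronic energy between the minima at the two ends of the path at ωB97M-V/def2-TZVP//B3LYP-D3(BJ)/def2-SVP in the gas phase for the difluoromethyl member, -54.7 kcal/mol, is lower than that for the 3-pyridyl member, -51.7 kcal/mol. One further pair of barriers comes from the method that supplied the geometries. The difluoromethyl member has a barrier for the difluoromethyl member of 17.8 kcal/mol in electronic energy above the complex of the two partners at B3LYP-D3(BJ)/def2-SVP in the gas phase. The 3-pyridyl member has a barrier for the 3-pyridyl member of 20.4 kcal/mol in electronic energy above the complex of the two partners at B3LYP-D3(BJ)/def2-SVP in the gas phase.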